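What could the forecaster see, and what was hidden? It had the drawn reactant `C=[C:9]=[N:7][C:5]1(C)[NH:4][C:6]1(C)[CH3:8]`, the drawn product `[H]/[N:4]=[C:6](C)\[C:5](C)=[N:7]/[C:9](=C)[CH3:8]`, the list of changing bonds, and the method. It had no geometry of the saddle point and no energy.

What do the drawings themselves say? In the reactant C5, N4 and C6 make a three-membered ring. C5 also bears N7, and N7 is double-bonded to C9. C6 bears the methyl carbon C8. In the product the ring is gone: C5-N4 breaks, C8-C6 breaks, and C8-C9 forms. The reacting atoms make a ring of six at the saddle point.

How did the forecaster get from there to a barrier? The forecaster reasoned that opening the small ring and giving up the cumulated unit should place the product below the reactant. It reasoned that a saturated methyl group should be a poor migrating group. The forecaster thought that ring opening would separate charge between C5 and N4, and that the methyl transfer would relieve this only in part. From these costs it expected a demanding climb, which the opening of the ring should soften. Both breaking bonds were expected to be stretched but not severed at the saddle point. The forecaster judged that the pull toward the product and the cost of the methyl shift would balance, so it expected a central transition state.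

What has to be known first is the geometry. The calculation gives a saddle point with C8-C9 at 2.21 Å and C8-C6 at 1.91 Å and C5-N4 at 2.30 Å at the transition state. A length alone does not say what remains of a bond, and for that a convention is needed: the bond orders are of Wiberg's kind, in the IAO basis and the charges are IAO charges, at B3LYP-D3(BJ)/def2-SVP on the data set's geometries. On that footing the calculation gives a bond order of 0.59 for C8-C6 at the transition state and a bond order of 0.20 for C5-N4. How far has each bond changed? On the ring bond, C5-N4 has made 83% of its change in bond order. On the two bonds to the methyl carbon, C8-C6 has made 41% of its change in bond order, and C8-C9 has made 32% of its change in bond order. For the three as a group, on average the three forming and breaking bonds stand at 52% of their change in bond order.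

How high does the saddle point stand? Before any energy, the convention: the level is B3LYP-D3/TZVP in the gas phase and the energies are given in electronic energy, unless something else is named; a barrier is counted from the reactant as the data set optimised it on its own. The saddle point and the energies, at B3LYP-D3/TZVP, come from the RGD1 data set, which assigned the saddle point to this reaction with a trained classifier and reports no path followed from it at a DFT level; ours, on the data set's geometries, are the bond orders and charges, at B3LYP-D3(BJ)/def2-SVP. The calculation gives a 70.6 kcal/mol barrier in electronic energy at B3LYP-D3/TZVP in the gas phase (above the reactant as the data set optimised it on its own). Where does the product stand? The calculation gives a reaction energy of -24.4 kcal/mol in electronic energy at B3LYP-D3/TZVP in the gas phase (between the molecules of the two sides, each as the data set optimised it on its own). For the way back it gives a reverse barrier of 95.0 kcal/mol in electronic energy at B3LYP-D3/TZVP in the gas phase (above the product as the data set optimised it on its own).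

Now the items one at a time. On the bond from the methyl carbon to C6: the blind forecast of 2.10 Å for C8-C6 at the transition state came out 0.19 Å too long. On the ring bond: the forecast of 2.05 Å for C5-N4 came out 0.25 Å too short. On the position of the saddle point: the blind forecast that the transition state would be central holds: the transition state is central. On the height: the blind forecast of 38.0 kcal/mol for the barrier in electronic energy at B3LYP-D3/TZVP in the gas phase (above the reactant as the data set optimised it on its own) came out 32.6 kcal/mol too low.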